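`c1coc([N+:3]#[C-:6])c1.CO[c:7]1[n:11][n:10][c:4](OC)[n:8][n:5]1`

Notes to self on what "the barrier" means for this step.

The isocyanide carbon C6 is terminal and bonded only to N3, with a formal minus charge on C6 and a formal plus on N3. N3 carries the furan ring, attached at the ring carbon next to the oxygen. The other partner is a six-membered ring holding four nitrogens. C7 and C4 each carry a methoxy group, and each has two ring nitrogens as neighbours: N5 and N11 on C7, N8 and N10 on C4.

The reaction as drawn: `c1coc([N+:3]#[C-:6])c1.CO[c:7]1[n:11][n:10][c:4](OC)[n:8][n:5]1>>CO[C@:7]12[C:6](=[N:3]c3ccco3)[C@:4](OC)([N:10]=[N:11]1)[N:8]=[N:5]2`

The step drawn here, read from left to right, is a [4+1] cycloaddition of an isocyanide to a 1,2,4,5-tetrazine.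

C6-C7 and C6-C4 form, so C6 becomes a one-carbon bridge between C7 and C4, and its triple bond to N3 drops to a double bond in the product. N5-N8 and N10-N11 each rise to a double bond, and C7-N5, C7-N11, N8-C4 and C4-N10 each drop to a single bond.

Open questions: how high is the climb to the saddle point, from where is it counted, and how much does the number move when the energy method changes?

For the energies, here the level is ωB97M-V/def2-TZVP//B3LYP-D3(BJ)/def2-SVP in the gas phase, energies are told in electronic energy and a barrier is measured from the separated molecules, save where something else is named. The calculation puts this step at a 21.2 kcal/mol barrier at ωB97M-V/def2-TZVP//B3LYP-D3(BJ)/def2-SVP in the gas phase, in electronic energy, above the separated molecules.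

The two partners also offer a second starting point, the complex they form. Counted from there, the same saddle point carries a 27.1 kcal/mol barrier at ωB97M-V/def2-TZVP//B3LYP-D3(BJ)/def2-SVP in the gas phase, in electronic energy, above the complex of the two partners.

How far apart do the two zeros lie? Counted from the complex of the two partners the barrier in electronic energy at B3LYP-D3(BJ)/def2-SVP in the gas phase is 8.5 kcal/mol higher than counted from the separated molecules. One caution: in a basis of this size each partner borrows the other's basis functions once the two are close, which lowers the complex and the transition state by a few kcal/mol against the separated molecules (basis-set superposition).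

Now the level of theory, with the geometries held fixed. Side by side, the barrier in electronic energy above the separated molecules in the gas phase, always with the saddle point and the minima on both sides as optimised at B3LYP-D3(BJ)/def2-SVP, comes to 17.1 kcal/mol at B3LYP-D3(BJ)/def2-SVP, 21.6 kcal/mol at B3LYP/6-31G(d), 18.2 kcal/mol at M06-2X/6-31G(d), 20.2 kcal/mol at ωB97X-D/6-311+G(d,p) and 21.2 kcal/mol at ωB97M-V/def2-TZVP.

Two shifts against the geometry's own level go into these notes. With B3LYP-D3(BJ)/def2-SVP as the reference, B3LYP/6-31G(d)//B3LYP-D3(BJ)/def2-SVP gives a barrier, counted from the separated molecules, that is 4.5 kcal/mol higher, in electronic energy in the gas phase. With B3LYP-D3(BJ)/def2-SVP as the reference, ωB97X-D/6-311+G(d,p)//B3LYP-D3(BJ)/def2-SVP gives a barrier, counted from the separated molecules, that is 3.1 kcal/mol higher, in electronic energy in the gas phase.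

Last question: where does the step lead? The step has a 6.7 kcal/mol reaction energy at ωB97M-V/def2-TZVP//B3LYP-D3(BJ)/def2-SVP in the gas phase, in electronic energy, between the minima at the two ends of the path. The path shows a 9.3 kcal/mol reaction energy at B3LYP-D3(BJ)/def2-SVP in the gas phase, in electronic energy, between the minima at the two ends of the path.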